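In `C[C:3](C)=[C:5]=O.C[Si](C)(C)[C:8]#[CH:4]>>C[Si](C)(C)[C:8]1=[CH:4][C:3](C)(C)[C:5]1=O` the bonds to be made are C3-C4 and C5-C8. As drawn, from left to right, this step is a [2+2] cycloaddition of a ketene with an alkyne to a cyclobutenone. The ketene `C[C:3](C)=[C:5]=O` has two double bonds at C5, one to C3 and one to the oxygen. C3 stands at the carbon end of this three-atom chain and bears two methyl groups, while C5 bears nothing beyond C3 and the oxygen. The alkyne `C[Si](C)(C)[C:8]#[CH:4]` has its triple bond between C8 and C4. The two ends of that triple bond carry different substituents as drawn: C8 bears a trimethylsilyl group, a silicon atom with three methyl groups, and C4 bears one hydrogen. Each reactant supplies two atoms to the new bonds, C3 and C5 from the ketene, C4 and C8 from the alkyne. The pairing as drawn joins the dimethyl-substituted carbon C3 to the hydrogen-bearing carbon C4, and the oxygen-bearing carbon C5 to the silicon-bearing carbon C8. Nothing breaks outright, and the multiple bonds give up order instead. C3-C5 drops to a single bond, and C8-C4 drops to a double bond. The methyl groups, the trimethylsilyl group, the hydrogen on C4 and the oxygen on C5 all stay on their carbons. The product `C[Si](C)(C)[C:8]1=[CH:4][C:3](C)(C)[C:5]1=O` holds a new four-membered ring of C3, C4, C8 and C5, in which C3 is now a saturated carbon with two methyl groups and two ring bonds, and C5 is a ring ketone carbon. Gas phase, electronic energies, barriers from the separated molecules; the geometries come from B3LYP-D3(BJ)/def2-SVP. Between B3LYP/def2-SVP and B3LYP-D3(BJ)/def2-SVP this step's barrier moves by -7.9 kcal/mol: from 28.7 kcal/mol to 20.8 kcal/mol. Among the 70 steps of its class computed alike the median move is -6.3 kcal/mol; between -8.0 kcal/mol and -4.7 kcal/mol lie eight of ten: this step lies inside that span. What to allow for on a next step of this class computed alike: 1.7 kcal/mol around the barrier at B3LYP/def2-SVP with the class's median added, as in eight of ten or more of these steps. This step's own sum, 22.4 kcal/mol, misses its barrier at B3LYP-D3(BJ)/def2-SVP by 1.6 kcal/mol: within the allowance; without the median added the miss is 7.9 kcal/mol; this step is one of the 70 steps counted.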